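Bonds to make and break in `C1CC1[C@@H:4]1O[CH2:8][CH:2]=[CH:3]1>>C1CC1[c:4]1o[cH:8][cH:2][cH:3]1.[H][H]`: H4-H8 forms, H4-C4 and C8-H8 break.

Left side, read slowly. A five-membered ring with one oxygen and four carbons; going round from the oxygen, the carbons run C4, C3, C2, C8 and then back to the oxygen. C3 and C2 carry the one ring double bond. C4 bears the cyclopropyl group and H4. C8 is a methylene carbon, holding H8 and another hydrogen that stays where it is. The two carbons that give up a hydrogen are both bonded to the ring oxygen, one on each side of it, and they are not bonded to each other. So H4 and H8 start out on two separate carbons, and the new bond joins two atoms that were never attached to a common carbon.

Right side: the same five ring atoms, now a furan with the cyclopropyl group on C4, plus one molecule of dihydrogen. Nothing else is drawn on either side of the arrow, so this one molecule gives up both hydrogens with no partner there to take them.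

Now the ring bonds. C4-C3 rises to a double bond. C2-C8 rises to a double bond. C3-C2 drops to a single bond. Counting it up: two bonds break, one forms, three change order, and the ring goes from one double bond in the middle of the carbon chain to two double bonds at its outer pairs. C4 is a stereocentre on the left; on the right it has three neighbours and no hydrogen, so the stereocentre is gone. The two ring carbon-oxygen bonds are drawn single on both sides, and the cyclopropyl ring is drawn the same on both sides, so they stay out of this account.

The question for the step: how high is the barrier between the dihydrofuran and the furan with dihydrogen?

No structure was relaxed in a solvent: each number there rests on single points at the gas-phase geometries and is set against the gas phase; energies are electronic, at B3LYP-D3(BJ)/def2-SVP, the barrier counted from the minimum at the reactant end of the path; 0.5 kcal/mol or less counts as about the same. For the step as drawn, the calculation gives a barrier of 49.1 kcal/mol in the gas phase. In the conductor-like model acetonitrile leaves the barrier unchanged to the tenth of a kcal/mol and toluene leaves it unchanged to the tenth of a kcal/mol: both count as about the same as in the gas phase. In SMD acetonitrile lowers the barrier by 0.1 kcal/mol and toluene raises it by 0.1 kcal/mol: both count as about the same as in the gas phase. For each solvent the two continuum models, the conductor-like one and SMD, give barriers within 0.5 kcal/mol of each other. By charge is meant the IAO charge. The named atoms are the ring carbons C2, C3, C4 and C8 with the hydrogens H8 and H4: H4-C4 and C8-H8 break, H4-H8 forms, C4-C3 and C2-C8 rise to double bonds, and C3-C2 drops to a single bond. Signs aside, the named atoms bear 0.16 e less charge at the transition state than at the reactant end of the path. Of every 100 steps computed alike whose named atoms bear over 0.10 e less charge, signs aside, at the transition state, acetonitrile in the conductor-like model lowers the barrier in 31, leaves it about the same in 36 and raises it in 33: this step is one of the 36 with about the same barrier; in SMD acetonitrile leaves this step's barrier about the same.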